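Question: when `CC(C)(C)[N+:6](=[CH2:9])[O-:7]` adds across the double bond of `N#C[C:3](C#N)=[CH2:1]`, which way round do the two molecules join, and how do the two barriers compare?

Start with what the drawn structures show. In the three-atom unit C9, N6, O7, the nitrogen N6 carries a tert-butyl group and a formal positive charge, O7 carries the formal negative charge, and C9 is an unsubstituted methylene end. In the alkene, C3 bears both cyano groups and C1 is a methylene end. Either way round, two new bonds close a five-membered ring that holds N6 and O7 side by side.

The fork lies in which alkene carbon meets which end. On the substituted carbon at oxygen path, C9-C1 forms and O7-C3 forms, giving `CC(C)(C)[N:6]1[CH2:9][CH2:1][C:3](C#N)(C#N)[O:7]1`. On the substituted carbon at carbon path, C9-C3 forms and O7-C1 forms, giving `CC(C)(C)N1CC(C#N)(C#N)CO1`.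

The forecaster reasoned that the two cyano groups would make C1 the electrophilic end of the alkene. It reasoned that any negative charge built up on the way would sit on C3, next to both cyano groups. The forecaster judged that O7 would be the nucleophilic end of the other molecule. Joining O7 to C1 should then pair the best-suited atoms, and the opposite orientation would ask C9 to make the opening contact instead. The forecaster expected that this pairing would outweigh the closeness of the dicyano carbon to the tert-butyl side. The forecaster expected that the substituted carbon at carbon path would have the lower barrier, by a clear margin.

For the energies, what follows is electronic energy at ωB97M-V/def2-TZVP on geometries from B3LYP-D3(BJ)/def2-SVP in the gas phase wherever nothing else is named, with each barrier counted from the separated molecules. On the order of the two barriers: the blind forecast that the substituted carbon at carbon path would have the lower barrier holds: the barrier in electronic energy above the separated molecules at ωB97M-V/def2-TZVP//B3LYP-D3(BJ)/def2-SVP in the gas phase on the substituted carbon at oxygen path, 3.6 kcal/mol, is higher than that on the substituted carbon at carbon path, -2.7 kcal/mol. In the calculation, the barrier in electronic energy above the separated molecules at ωB97M-V/def2-TZVP//B3LYP-D3(BJ)/def2-SVP in the gas phase of the substituted carbon at oxygen path lies 6.3 kcal/mol above that of the substituted carbon at carbon path. As for the size of that gap, the blind forecast of 2.5 kcal/mol for the gap by which the substituted carbon at carbon path would lie below the other, both barriers taken in electronic energy above the separated molecules at ωB97M-V/def2-TZVP//B3LYP-D3(BJ)/def2-SVP in the gas phase, came out 3.8 kcal/mol too small. The overall verdict is that the substituted carbon at carbon path is favoured over the substituted carbon at oxygen path, of the paths computed.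

Next, what sets the two saddle points apart. In both, the reacting atoms form a ring of five atoms. For what follows, by bond order is meant the Wiberg bond order in the IAO basis, by charge the IAO charge, at B3LYP-D3(BJ)/def2-SVP. Take the substituted carbon at oxygen path: C9-C1 has covered 46% of the way to its product bond order at the transition state of the substituted carbon at oxygen path, while O7-C3 has covered 16% of the way to its product bond order. On its position along the way, the transition state of the substituted carbon at oxygen path is early. Now the substituted carbon at carbon path: O7-C1 has covered 64% of the way to its product bond order at the transition state of the substituted carbon at carbon path, and C9-C3 has covered 24% of the way to its product bond order. Here the transition state of the substituted carbon at carbon path is central.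

The charges on the two ends of the three-atom unit can be set side by side. At the oxygen, the charge on O7 at the transition state of the substituted carbon at oxygen path, -0.37 e, is more negative than that at the transition state of the substituted carbon at carbon path, -0.34 e. At the methylene carbon, the charge on C9 at the transition state of the substituted carbon at oxygen path, -0.20 e, is more negative than that at the transition state of the substituted carbon at carbon path, -0.12 e.

Which charge on C9 goes with which barrier?

In this pair the lower barrier in electronic energy above the separated molecules at ωB97M-V/def2-TZVP//B3LYP-D3(BJ)/def2-SVP in the gas phase goes with the less negative charge on C9 at the transition state.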